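`C=C/[CH:7]=[N+:9](\C)[CH2-:4].CO[C:5]#[CH:2]`

Two bonds have to be made, C7-C2 and C4-C5, in the step `C=C/[CH:7]=[N+:9](\C)[CH2-:4].CO[C:5]#[CH:2]>>C=C[C@@H:7]1[N:9](C)[CH2:4][C:5](OC)=[CH:2]1`. None has to be broken: C7-N9 drops to a single bond, and the triple bond C2-C5 on the left is drawn as a double bond on the right. In the left-hand species that holds N9, this nitrogen has a double bond to C7, a single bond to C4 and a methyl group, and it carries the formal positive charge. C4 is a methylene end with the formal negative charge. C7 bears a vinyl group and one hydrogen. In the other molecule, C5 bears a methoxy group and C2 a hydrogen. C7 and C4 are two of the carbons joined to N9, and they are the atoms of that unit that take up new bonds. The drawing pairs them with the alkyne carbons: C7 goes to the hydrogen-bearing C2, and C4 goes to the methoxy-bearing C5. On the right both formal charges are gone. C7, N9, C4, C5 and C2 form a ring of five atoms, with the methoxy group on C5, the vinyl group on C7 and the methyl group on N9, and C7 is now a stereocentre.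

The step drawn here, read from left to right, is a 1,3-dipolar cycloaddition of an azomethine ylide to an alkyne.

The atoms to watch along the path are C7, C2, C4 and C5. Unless the sentence names something else, read every energy as electronic energy at B3LYP-D3(BJ)/def2-SVP in the gas phase and every barrier as measured from the complex of the two partners. Charges are IAO charges and bond orders are Wiberg bond orders in the IAO basis.

Where on the path does the transition state stand? The transition state lies at 20% of the stretch of the path in which the bonds change. How high is it? The climb comes out as a 2.9 kcal/mol barrier in electronic energy above the complex of the two partners at B3LYP-D3(BJ)/def2-SVP in the gas phase. Beside it stands a 3.8 kcal/mol barrier in electronic energy above the complex of the two partners at ωB97M-V/def2-TZVP//B3LYP-D3(BJ)/def2-SVP in the gas phase. How far have the bond changes come at this transition state? Judged by how far the bond changes have come at the transition state, 16% on average (under 40% early, over 60% late), the transition state is early; the per cent of the stretch says where it lies on the way, which is another measure. Along the path the bonds change in one stage.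

How long are C7-C2 and C4-C5 on the way, and what bond orders do they have? 24% into the stretch of the path in which the bonds change, the electronic energy at B3LYP-D3(BJ)/def2-SVP in the gas phase stands at 2.8 kcal/mol above the complex of the two partners; C7-C2 is 2.64 Å long (bond order 0.17), C4-C5 is 2.31 Å long (0.25). Again for C7-C2 and C4-C5, 100% into that stretch the energy stands at -61.5 kcal/mol; C7-C2 is 1.66 Å long (bond order 0.93), C4-C5 is 1.52 Å long (0.97). The point at 100% of that stretch is not the path's end: its energy stands 19.9 kcal/mol above the minimum at the product end of the path. In the calculation the whole step has a reaction energy of -81.4 kcal/mol in electronic energy between the minima at the two ends of the path at B3LYP-D3(BJ)/def2-SVP in the gas phase.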